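Notes to self on the formyl shift in `C/[C:3](O)=[C:2](\C)[CH:6](C)[CH:8]=O`, which goes to `C[C:3](O)([CH:8]=O)/[C:2](C)=[CH:6]\C`.

Start with what sits where. C3 carries a hydroxyl group and a methyl group and is drawn with a double bond to C2. C2 carries a methyl group and is joined to C6. C6 has a methyl group, one hydrogen and the formyl carbon C8. In the product C8 stands on C3, next to the hydroxyl and the methyl, and the double bond is drawn between C2 and C6. The bookkeeping: C6-C8 breaks, C3-C8 forms, C3-C2 drops to a single bond, and C6-C2 rises to a double bond. The reacting atoms C3, C2, C6 and C8 form a ring of four atoms at the transition state.

What would one expect with only the drawings in hand? The forecaster reasoned that the hydroxyl on C3 could push electrons into the double bond, and it reasoned that the carbonyl of the migrating group could take them up as the old bond loosens. The forecaster thought that this pairing should make a shift in a single continuous motion possible, with no intermediate. It pictured the formyl carbon pulling away from C6 and only then closing onto C3, so the breaking bond was expected to change before the forming one. The forecaster judged the step to be downhill, which should pull the transition state forward, but it argued that the geometric reorganisation should push it back to a central position. A shift across three carbons was expected to stay demanding even with that electronic help, and the forecaster guessed the barrier on that reasoning.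

Now the path itself. Conventions, so I do not mix things up later: energies are given in electronic energy at B3LYP-D3(BJ)/def2-SVP in the gas phase, unless something else is named, and a barrier is counted from the minimum at the reactant end of the path; bond orders are Wiberg bond orders in the IAO basis.

The place to look is where C8 sits between its old and its new partner. 50% into the stretch of the path in which the bonds change, the electronic energy at B3LYP-D3(BJ)/def2-SVP in the gas phase stands at 51.2 kcal/mol above the minimum at the reactant end of the path; C3-C8 is 1.97 Å long (bond order 0.40), C6-C8 is 2.00 Å long (0.44). As for the saddle point, the transition state lies at 50% of the stretch of the path in which the bonds change. On its position, the blind forecast that the transition state would be central holds: judged by how far the bond changes have come, the transition state is central.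

How high is the top? The path gives a barrier in electronic energy above the minimum at the reactant end of the path at B3LYP-D3(BJ)/def2-SVP in the gas phase that comes to 51.2 kcal/mol. A single-point check on the same geometry gives a barrier in electronic energy above the minimum at the reactant end of the path at ωB97M-V/def2-TZVP//B3LYP-D3(BJ)/def2-SVP in the gas phase that comes to 53.1 kcal/mol. For the height, the blind forecast of 32.0 kcal/mol for the barrier in electronic energy above the minimum at the reactant end of the path at B3LYP-D3(BJ)/def2-SVP in the gas phase was 19.2 kcal/mol too low.

Next question: in what sequence do the two bonds to C8 change? The computed halfway marks are these: C6-C8 is half changed at 47% of the stretch of the path in which the bonds change, and C3-C8 is half changed at 55% of that stretch. Regarding the sequence, the blind forecast that C6-C8 would change before C3-C8 along the path has the numbers leaning in its favour: they put C6-C8 ahead, though not by enough on every measure for a firm call. The forecast that the path would run in one stage holds: along the path the bonds change in one stage.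

Finally the product end of the stretch, where the thing to check is how C8 stands relative to C3 and to C6. 99% into the stretch of the path in which the bonds change, the electronic energy at B3LYP-D3(BJ)/def2-SVP in the gas phase stands at 19.1 kcal/mol above the minimum at the reactant end of the path; C3-C8 is 1.59 Å long (bond order 0.87), C6-C8 is 2.55 Å long (0.07).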